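Two bonds have to break in `C[C@:1]12[CH:5]=[CH:7][C@H:11]([CH2:4][CH2:2]1)[C:9](C#N)=[C:6]2C#N>>C[c:1]1[cH:5][cH:7][cH:11][c:9](C#N)[c:6]1C#N.[CH2:4]=[CH2:2]`: C1-C2 and C11-C4. The step drawn here, read from left to right, is a retro-Diels-Alder loss of an alkene from a bicyclooctadiene to an arene. The reactant is one bicyclic molecule whose bridgehead carbons, C1 and C11, are linked by three bridges of two carbons each: C5 and C7, C6 and C9, C2 and C4. C1 carries a methyl group and C11 a hydrogen. C2 and C4 are methylene carbons. C6 and C9 each carry a cyano group. The product side holds two separate molecules. One is the arene, its six-membered ring made of C1, C5, C7, C11, C9 and C6. The other is ethene, made of C2 and C4 with their hydrogens. No pair of atoms bonded on the product side is unbonded in the reactant, and the new features are all changes of bond type. C4-C2 rises to a double bond. C1-C5, C1-C6, C7-C11 and C11-C9, single in the reactant, gain double-bond character as bonds of the arene ring. C5-C7 and C9-C6, drawn double in the reactant, are drawn as arene ring bonds on the product side. A single level serves throughout, B3LYP-D3(BJ)/def2-SVP in the gas phase, for geometries and harmonic frequencies too; each reaction energy is the difference between the separate, relaxed molecules of the two sides: what the product side has, less what the reactant side has; throughout this class one molecule becomes two; free energies are for ideal gases at 298.15 K, each species at 1 atm. In electronic energy the reaction energy is 1.1 kcal/mol, in free energy -15.9 kcal/mol: this step's correction comes to -17.0 kcal/mol. By itself the entropy term is -14.0 kcal/mol: each of the two products has translation and rotation of its own, where the one reactant had a single share; the rest of the correction, -3.0 kcal/mol, is zero-point energy and thermal enthalpy. Across all classes, over 8,144 computed steps in which one molecule becomes two (none larger than 24 non-hydrogen atoms), the middle one of the corrections is -15.1 kcal/mol; four in five stay between -17.1 kcal/mol and -13.3 kcal/mol; a step of an unknown class can go by this: take 15.1 kcal/mol off its electronic reaction energy, give or take 2.0 kcal/mol. That margin comes from the steps counted, most of which lose a small molecule, and does not hold for every class: many steps that split a molecule take off about 18 kcal/mol. The 149 steps counted for this class have their median correction at -16.5 kcal/mol, and four in five of the corrections lie between -17.0 kcal/mol and -15.8 kcal/mol; this step's own correction lies at the lower end of that range. The finer rule puts the reaction energy in free energy of a further step of the class at its electronic reaction energy less 16.5 kcal/mol, margin 0.7 kcal/mol (how far that range reaches from its median); what the margin covers is the correction's spread, not the error of a reaction energy. Worked on this step, the rule by the count of molecules gives -14.0 kcal/mol; computed: -15.9 kcal/mol; 1.9 kcal/mol apart, inside the count's margin of 2.0 kcal/mol. The class's rule, worked likewise: 1.1 kcal/mol less 16.5 kcal/mol gives -15.4 kcal/mol, 0.5 kcal/mol from the computed -15.9 kcal/mol, inside the class's margin of 0.7 kcal/mol; on this step the class's rule is the closer of the two.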